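Look at the reactant `CCC/[CH:7]=[CH:8]\[CH2:3][O:9][CH:4]=[CH2:1]` with me and read it as drawn. O9 sits in the middle of the chain. On one side it carries a vinyl group, C4 and the terminal methylene C1. On the other side it carries the methylene C3, and C3 is joined to the alkene carbon C8, whose partner C7 bears a propyl chain. What do you have, then? You have two double bonds held apart by an oxygen and a methylene.

Now put the product `CCC[C@H:7]([CH2:1][CH:4]=[O:9])[CH:8]=[CH2:3]` beside it. Which bonds differ? C1-C7 forms, and O9-C3 breaks. C4-O9 rises to a double bond, which gives the aldehyde group. C3-C8 rises to a double bond, which gives a new terminal vinyl group. C1-C4 drops to a single bond, and C8-C7 drops to a single bond. C7 now holds four different groups and is a stereocentre. At the saddle point the reacting atoms form a ring of six atoms in a chair shape.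

What is still open? How high is the barrier of this step, and how does that number depend on the level at which you ask for it? You need a convention for the energies, and here it is: the level is B3LYP-D3(BJ)/def2-SVP in the gas phase and the energies are given in electronic energy, unless something else is named; a barrier is counted from the reactant at its lowest located minimum. The saddle point and the minima on both sides were optimised there, and every other level is a single point on those geometries.

Take the shifts one after another, beginning with the level that keeps the functional's name and takes the other basis set. In the calculation, set against B3LYP-D3(BJ)/def2-SVP, B3LYP-D3(BJ)/def2-TZVP//B3LYP-D3(BJ)/def2-SVP lowers the barrier, counted from the reactant at its lowest located minimum, by 1.5 kcal/mol, both in electronic energy in the gas phase. And what does the remaining level do to this step? For this saddle point, set against B3LYP-D3(BJ)/def2-SVP, ωB97X-D/def2-TZVP//B3LYP-D3(BJ)/def2-SVP raises the barrier, counted from the reactant at its lowest located minimum, by 5.4 kcal/mol, both in electronic energy in the gas phase.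

With the shifts in hand you can take in the barriers themselves, in the same order of levels: on the geometries optimised at B3LYP-D3(BJ)/def2-SVP, the saddle point's and those of the minima on both sides, the barrier in electronic energy above the reactant at its lowest located minimum in the gas phase comes to 29.0 kcal/mol at B3LYP-D3(BJ)/def2-SVP, 27.5 kcal/mol at B3LYP-D3(BJ)/def2-TZVP and 34.5 kcal/mol at ωB97X-D/def2-TZVP.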